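Which bonds does the step `C[C:6]#[N+:1][CH2-:9].CC(=O)[C:3]#[CH:2]>>CC(=O)[C:3]1=[CH:2][CH2:9][N:1]=[C:6]1C` make and break, and what sits at its reacting atoms?

As drawn, from left to right, this step is a 1,3-dipolar cycloaddition of a nitrile ylide to an alkyne.

C6-C3 and C9-C2 are the two bonds that form, and no bond breaks. In the nitrile ylide, C6 carries a methyl group and is triply bonded to N1, which bears the formal positive charge. N1 is also joined to C9, a methylene end with the formal negative charge. The alkyne partner is a ketone with a terminal triple bond: C3 carries the acetyl group and is triply bonded to C2, which bears one hydrogen. The product is an uncharged five-membered ring that runs through C3, C2, C9, N1 and C6. C3-C2 is a double bond in this ring. N1 and C6, triply bonded in the ylide, are doubly bonded in the ring.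

The energies are electronic, in the gas phase; one set of geometries, optimised at B3LYP-D3(BJ)/def2-SVP, serves both levels; by reaction energy is meant the difference between the separate, relaxed molecules of the two sides.

At B3LYP-D3(BJ)/def2-SVP this step's reaction energy is -98.5 kcal/mol; at ωB97M-V/def2-TZVP it is -101.4 kcal/mol; the shift is -2.9 kcal/mol.

Over 296 counted steps of this class, the median shift is -2.9 kcal/mol, with eight of ten between -4.5 kcal/mol and -2.2 kcal/mol; this step, one of those counted, lies inside that span.

For a further step in this class, take 2.9 kcal/mol off its reaction energy at B3LYP-D3(BJ)/def2-SVP to estimate the one at ωB97M-V/def2-TZVP, allowing 1.6 kcal/mol, as far as that span reaches from the median; the margin tells how well the one level can stand in for the other in this class, not how accurate either is.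

On this step -98.5 kcal/mol less 2.9 kcal/mol gives -101.4 kcal/mol, which is the value computed at ωB97M-V/def2-TZVP to the tenth.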